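`C/[C:8](=C/[N:3]=[O:1])[CH2:7]C`

The bonds at stake are C7-N3, to be made, and C7-C8, to be broken, in `C/[C:8](=C/[N:3]=[O:1])[CH2:7]C>>C/[C-:8]=C\[N+:3](=[O:1])[CH2:7]C`. In this step, as in every member of its class, a carbon-nitrogen bond forms and a carbon-carbon bond breaks; the members are steps that start from one molecule, all from two public data sets and recomputed here. In the steps of one class the same bonds change and the same ones share an atom; the members have at most 10 non-hydrogen atoms. The starting molecule is an open chain: a neutral alkene with a nitroso group on one end of its double bond. C8 is the other end of that double bond, and it carries a methyl group and an ethyl group. C7 is the methylene carbon of the ethyl group, with two hydrogens and a methyl group of its own. The second alkene carbon carries one hydrogen and N3. N3 has two neighbours as drawn: that alkene carbon and O1, which is double-bonded to it. Two carbons separate C7 from N3 along the chain, C8 and the alkene carbon that bears the hydrogen. The ethyl group is the unit that changes its place, from C8 to N3. In the product, the new bond is C7-N3, and N3 bears the ethyl group, O1 and the alkene carbon, with a formal plus charge. C8 bears a formal minus charge, and its methyl group and its double bond to the alkene carbon are what it has left.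
Barriers from the minimum at the reactant end of the path, in electronic energy, in the gas phase, on geometries optimised at B3LYP-D3(BJ)/def2-SVP. -0.2 kcal/mol: by so much this step's barrier moves from B3LYP/def2-SVP, 86.8 kcal/mol, to B3LYP-D3(BJ)/def2-SVP, 86.6 kcal/mol. Its class, 297 steps computed alike, has a median of -0.3 kcal/mol for that change, with eight of ten from -1.0 kcal/mol to +0.4 kcal/mol: this step lies inside that span. A small median move, -0.3 kcal/mol: the allowance is what to mind; the barrier at B3LYP-D3(BJ)/def2-SVP of a next step computed alike is estimated by its barrier at B3LYP/def2-SVP with the class's median added, give or take 0.7 kcal/mol: in the class itself that held for eight of ten or more of the steps. This step's own barriers, 86.8 kcal/mol at B3LYP/def2-SVP and 86.6 kcal/mol at B3LYP-D3(BJ)/def2-SVP, differ by 0.2 kcal/mol; the class's median added gives a sum of 86.5 kcal/mol, 0.1 kcal/mol away: within the allowance. This step is one of the 297 steps counted.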